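`c1ccc([C:1]#[N+:5][S-:8])cc1.c1cc(C[C:3]#[CH:2])co1>>c1ccc(-[c:1]2[n:5][s:8][cH:2][c:3]2Cc2ccoc2)cc1`

`c1ccc([C:1]#[N+:5][S-:8])cc1.COC(=O)CC[C:3]#[CH:2]>>COC(=O)CC[c:3]1[c:1](-c2ccccc2)[n:5][s:8][cH:2]1`

The two reactions shown share their class: either one, taken from left to right as drawn, is a 1,3-dipolar cycloaddition of a nitrile sulfide to an alkyne.

The 3-furyl member and the (methoxycarbonyl)methyl member start from one shared left-hand molecule, the nitrile sulfide: a phenyl ring on C1, then the chain C1, N5, S8, with a formal plus charge on N5 and a formal minus charge on S8. The second molecule on the left is a terminal alkyne in each member: C2 carries a hydrogen and C3 carries a methylene carbon. Each right-hand side is one molecule with a new five-membered ring, an isothiazole. Reading round that ring from the carbon that bears the phenyl group gives C1, N5, S8, C2, C3. The right-hand side has two bonds that the left-hand side has not: C1-C3 and S8-C2. What is gone is the two triple bonds, C1-N5 and C3-C2; those atom pairs stay joined as ring bonds, and the formal charges are gone as well. The one changed group hangs on the methylene carbon: a 3-furyl ring in the 3-furyl member, and a methylene carbon carrying the methyl ester in the (methoxycarbonyl)methyl member. On the left, that group stands one carbon away from C3, the alkyne carbon. On the right, it stands one carbon away from C3, now the ring carbon between C1 and C2.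

A reaction energy is, for both members, the difference between the separate, relaxed molecules of the two sides, left-hand side subtracted from right-hand side; the reaction energies compared are electronic ones, for the gas phase; lower means more negative or less positive, and a lower member is named only where the two differ by more than 1.0 kcal/mol; the same structures, those optimised at B3LYP-D3(BJ)/def2-SVP, are used at both levels.

At B3LYP/def2-SVP the reaction energy of the 3-furyl member is -66.9 kcal/mol and that of the (methoxycarbonyl)methyl member -64.7 kcal/mol; the 3-furyl member's reaction energy is the lower of the two, by 2.2 kcal/mol.

The reaction energies at B3LYP-D3(BJ)/def2-SVP are -78.4 kcal/mol (the 3-furyl member) and -78.6 kcal/mol (the (methoxycarbonyl)methyl member); with a difference of 0.2 kcal/mol no lower member is named.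

On paper, the (methoxycarbonyl)methyl member's reaction forwards and the 3-furyl member's backwards add up to an exchange, whose energy is the (methoxycarbonyl)methyl member's reaction energy less the 3-furyl member's.

The shifts from B3LYP/def2-SVP to B3LYP-D3(BJ)/def2-SVP are -11.5 kcal/mol (the 3-furyl member) and -13.9 kcal/mol (the (methoxycarbonyl)methyl member); that takes the difference from +2.2 kcal/mol to -0.2 kcal/mol: a change of 2.4 kcal/mol.

Within the class (434 counted pairs from 325 reactions), one reaction energy shifts by 8.4 kcal/mol and a pair's difference by 0.3 kcal/mol (median sizes); in eight pairs out of ten the difference changes by 0.9 kcal/mol at most; 262 pairs can be ranked at B3LYP/def2-SVP, and at B3LYP-D3(BJ)/def2-SVP the ranking is unchanged in 212, reversed in none and lost, as too close, in 50; this pair was itself counted for the class.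

For a pair of the class that was not counted, take the difference at B3LYP-D3(BJ)/def2-SVP to be its value at B3LYP/def2-SVP: within 0.9 kcal/mol of that value eight times out of ten; the ranking is kept in 212 of 262 ranked pairs; a difference changes by 0.3 kcal/mol in the median, a reaction energy on its own shifts by 8.4 kcal/mol: at least twice as much; the accuracy of either level is not what these counts test.

This pair's own difference changes by 2.4 kcal/mol between the two settings, outside the rule's 0.9 kcal/mol; at B3LYP/def2-SVP the lower reaction energy belongs to the 3-furyl member; at B3LYP-D3(BJ)/def2-SVP the call is too close.

How often such an estimate holds was counted on some computed cases of the class; for further cases it may hold less often.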